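`C[S:5]Cc1cccc(F)c1.C=C[CH2:9][Br:3]`

The forecaster thought first of the sulfur lone pair reaching for C9 in this drawing: `C[S:5]Cc1cccc(F)c1.C=C[CH2:9][Br:3]>>C=C[CH2:9][S@+:5](C)Cc1cccc(F)c1.[Br-:3]`. As drawn, from left to right, this step is a bimolecular alkylation of a sulfide by an alkyl halide to a sulfonium salt. Partner A is `C[S:5]Cc1cccc(F)c1`, which bears S5, and partner B is `C=C[CH2:9][Br:3]`, which bears Br3 and C9. What can be read off before any figure is brought in? In partner A, S5 is bonded to a methyl group and to a methylene that leads to a benzene ring bearing fluorine. In partner B, C9 is a methylene bonded to Br3 and to one carbon of a terminal double bond. On the right of the drawing, S5 bears three carbons and a positive charge, and Br3 stands alone as an anion. S5-C9 forms and C9-Br3 breaks.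

What could be said about the barrier from these structures alone? The forecaster reasoned that two neutral molecules would end as an ion pair, and that a polar medium would matter for the barrier. Bringing two molecules together should also carry an entropic cost. The forecaster judged that the fluorine on the ring would take only a small part of the donor power from S5. A soft sulfur should pair well with a soft carbon-bromine bond. The double bond beside C9 should conjugate with the orbital developing at that carbon and should lower the barrier. Bromide should be a good leaving group. The forecaster inferred one figure for the barrier from these features.

And how should the transition state look? The forecaster assumed that bond making and bond breaking at a primary carbon would be fairly synchronous. It reasoned that a neutral nucleophile would have to build bonding before the bromide could depart. It expected the two changing bonds to reach nearly equal lengths at the transition state. It concluded that the transition state would be central.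

Now the structures have to answer, one question at a time. Is there an intermediate to reckon with on the way across? The path runs in one stage. So the geometry of a single saddle point is the thing to examine, and the bond that breaks comes up for inspection here. The calculation has C9-Br3 at 2.01 Å at the reactant end of the path and C9-Br3 at 2.63 Å at the transition state. The forecast of 2.45 Å for C9-Br3 is 0.18 Å shorter than the calculated value. What of the bond that forms? The optimised structures have S5-C9 at 1.85 Å at the product end of the path and S5-C9 at 2.63 Å at the transition state. The forecast of 2.45 Å for S5-C9 is 0.18 Å shorter than the calculated value.

A length is one measure, and the look of the transition state asks for another. By bond order is meant the Wiberg bond order in the IAO basis, by charge the IAO charge, at B3LYP-D3(BJ)/ma-def2-SVP (with p functions on hydrogen). The saddle point carries an S5-C9 bond order of 0.29 at the transition state and a C9-Br3 bond order of 0.37. S5-C9 has covered 31% of the way to its product bond order, and C9-Br3 has covered 61% of the way to its product bond order. On average the two forming and breaking bonds stand at 46% of their change in bond order. The blind forecast that the transition state would be central holds: the transition state is central. At the transition state, S5-C9 is less advanced than C9-Br3. By bond order, the step is thus less synchronous than the forecaster assumed, with the departure of bromide running ahead of the bonding to sulfur.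

Where has the charge gone by that point? Each atom has to be read beside its own starting value. S5 shows a charge of 0.04 e on S5 at the reactant end of the path and a charge of 0.25 e on S5 at the transition state. C9 shows a charge of -0.25 e on C9 at the reactant end of the path and a charge of -0.13 e on C9 at the transition state. Br3 shows a charge of -0.14 e on Br3 at the reactant end of the path and a charge of -0.67 e on Br3 at the transition state. Partner A has given up 0.28 e of charge at the transition state, and partner B has taken up 0.28 e of charge at the transition state.

Which way do the frontier orbitals point? Partner A has the HOMO of partner A at -6.3 eV at B3LYP-D3(BJ)/ma-def2-SVP (with p functions on hydrogen), and partner B has the LUMO of partner B at -1.3 eV at B3LYP-D3(BJ)/ma-def2-SVP (with p functions on hydrogen). The gap from the HOMO of partner B to the LUMO of partner A at B3LYP-D3(BJ)/ma-def2-SVP (with p functions on hydrogen), 6.5 eV, is larger than the gap from the HOMO of partner A to the LUMO of partner B at B3LYP-D3(BJ)/ma-def2-SVP (with p functions on hydrogen), 5.0 eV.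

What does it cost each partner to reach the saddle point? That is a question of energy, and any energy needs its convention stated. Unless something else is named, an energy here is a free energy (harmonic, 1 atm) at ωB97M-V/def2-TZVP on geometries from B3LYP-D3(BJ)/ma-def2-SVP (with p functions on hydrogen) in a conductor-like polarizable continuum model of acetonitrile, and a barrier is counted from the separated molecules; the geometries were optimised in that medium too. The electronic distortion energy of partner B at B3LYP-D3(BJ)/ma-def2-SVP (with p functions on hydrogen) in a conductor-like polarizable continuum model of acetonitrile, 16.0 kcal/mol, is larger than that of partner A, 0.1 kcal/mol. The 0.1 kcal/mol of electronic energy to distort partner A, the 16.0 kcal/mol of electronic energy to distort partner B and the electronic interaction energy of -10.3 kcal/mol between them add up to the barrier of 5.8 kcal/mol in electronic energy above the separated molecules at B3LYP-D3(BJ)/ma-def2-SVP (with p functions on hydrogen) in a conductor-like polarizable continuum model of acetonitrile.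

How much does the continuum contribute to that climb? Going from the gas phase to a conductor-like polarizable continuum model of acetonitrile at B3LYP-D3(BJ)/ma-def2-SVP (with p functions on hydrogen), both on the geometries optimised in a conductor-like polarizable continuum model of acetonitrile, in electronic energy, lowers the barrier, counted from the separated molecules, by 10.5 kcal/mol.

And what separates the two sides of the drawing once everything has relaxed? The calculation arrives at a reaction energy in free energy (harmonic, 1 atm) between the separate, relaxed molecules of the two sides at ωB97M-V/def2-TZVP//B3LYP-D3(BJ)/ma-def2-SVP (with p functions on hydrogen) in a conductor-like polarizable continuum model of acetonitrile that comes to 0.5 kcal/mol.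

That leaves the climb in free energy, and a sceptic will want to see every level side by side. On the geometries optimised at B3LYP-D3(BJ)/ma-def2-SVP (with p functions on hydrogen), the saddle point's and those of the minima on both sides, the barrier in free energy (harmonic, 1 atm) above the separated molecules in a conductor-like polarizable continuum model of acetonitrile comes to 17.0 kcal/mol at B3LYP-D3(BJ)/ma-def2-SVP (with p functions on hydrogen), 18.1 kcal/mol at B3LYP-D3(BJ)/def2-TZVP, 26.2 kcal/mol at M06-2X/def2-TZVP, 25.8 kcal/mol at ωB97X-D/def2-TZVP and 26.1 kcal/mol at ωB97M-V/def2-TZVP. The blind forecast of 19.0 kcal/mol for the barrier in free energy (harmonic, 1 atm) above the separated molecules at ωB97M-V/def2-TZVP//B3LYP-D3(BJ)/ma-def2-SVP (with p functions on hydrogen) in a conductor-like polarizable continuum model of acetonitrile lies 7.1 kcal/mol under the calculated value.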